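Start with the bonds, and read them off the drawing: `C[c:5]1[n:1][n:9][n:8](-c2cccc(-c3cccc(Cl)c3)c2)[n:6]1>>C[C:5]#[N+:6][N-:8]c1cccc(-c2cccc(Cl)c2)c1.[N:1]#[N:9]`. Two bonds have to break, C5-N1 and N8-N9, and no bond forms between atoms that were apart. What do you have in the reactant? A ring of five atoms, C5, N1, N9, N8 and N6, with the methyl group on C5 and the aryl group on N8. Cut C5-N1 and N8-N9 and the ring falls into two molecules. N1 and N9 leave as dinitrogen, and N9-N1 stands there as a triple bond. C5, N6 and N8 stay with the methyl and aryl groups, and C5-N6 is drawn as a triple bond in that product, with a formal positive charge on N6 and a formal negative charge on N8. The step drawn here, read from left to right, is a loss of dinitrogen from a 2,5-disubstituted tetrazole to a nitrile imine.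

Which level found the structures? The saddle point and the minima on both sides were optimised at B3LYP-D3(BJ)/def2-SVP, and every other level you meet here is a single point on those geometries. Two questions stay open. How high is the barrier for this step? And how far does that number differ from one level to another? For all that comes next, energies are given in electronic energy at B3LYP-D3(BJ)/def2-SVP in the gas phase, unless something else is named, and a barrier is counted from the reactant at its lowest located minimum.

Begin with the shifts, taking one functional after another and then one basis set after another. What does the move to the next level do? In electronic energy in the gas phase, the change from B3LYP-D3(BJ)/def2-SVP to PBE0-D3(BJ)/def2-TZVP//B3LYP-D3(BJ)/def2-SVP raises the barrier, counted from the reactant at its lowest located minimum, by 6.1 kcal/mol. Now turn to another functional. In electronic energy in the gas phase, the change from B3LYP-D3(BJ)/def2-SVP to ωB97X-D/6-311+G(d,p)//B3LYP-D3(BJ)/def2-SVP raises the barrier, counted from the reactant at its lowest located minimum, by 7.0 kcal/mol. The last level keeps that functional and has another basis set. In electronic energy in the gas phase, the change from B3LYP-D3(BJ)/def2-SVP to ωB97X-D/def2-TZVP//B3LYP-D3(BJ)/def2-SVP raises the barrier, counted from the reactant at its lowest located minimum, by 7.5 kcal/mol.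

With the shifts in hand, what are the barriers themselves? The barrier in electronic energy above the reactant at its lowest located minimum in the gas phase, always with the saddle point and the minima on both sides as optimised at B3LYP-D3(BJ)/def2-SVP, comes to 39.0 kcal/mol at B3LYP-D3(BJ)/def2-SVP, 45.1 kcal/mol at PBE0-D3(BJ)/def2-TZVP, 46.0 kcal/mol at ωB97X-D/6-311+G(d,p) and 46.5 kcal/mol at ωB97X-D/def2-TZVP.

Now the two sides of the reaction, each molecule on its own. Where do the products lie relative to the reactant? The step has a reaction energy of 21.3 kcal/mol in electronic energy between the separate, relaxed molecules of the two sides at B3LYP-D3(BJ)/def2-SVP in the gas phase. The single points start with a reaction energy of 26.5 kcal/mol in electronic energy between the separate, relaxed molecules of the two sides at PBE0-D3(BJ)/def2-TZVP//B3LYP-D3(BJ)/def2-SVP in the gas phase. Next in line stands a reaction energy of 22.9 kcal/mol in electronic energy between the separate, relaxed molecules of the two sides at ωB97X-D/6-311+G(d,p)//B3LYP-D3(BJ)/def2-SVP in the gas phase. The last of the four is a reaction energy of 21.5 kcal/mol in electronic energy between the separate, relaxed molecules of the two sides at ωB97X-D/def2-TZVP//B3LYP-D3(BJ)/def2-SVP in the gas phase.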